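`C=C[C:9]#[N+:1][O-:8].COC(=O)[C:3](SC)=[CH2:5]`

A vinyl group sits on C9 of `C=C[C:9]#[N+:1][O-:8]`, and a methylthio group and a methyl ester group share C3 of `COC(=O)[C:3](SC)=[CH2:5]`. The whole reaction is drawn as `C=C[C:9]#[N+:1][O-:8].COC(=O)[C:3](SC)=[CH2:5]>>C=C[C:9]1=[N:1][O:8][C@@:3](SC)(C(=O)OC)[CH2:5]1`. The step drawn here, read from left to right, is a 1,3-dipolar cycloaddition of a nitrile oxide to an alkene.

In the first molecule the atoms C9, N1 and O8 are joined in a row: C9 is triply bonded to N1, and N1 is singly bonded to O8. N1 carries a formal positive charge and O8 a formal negative charge. C9 bears no hydrogen; its one substituent is the vinyl group, whose own double bond is drawn unchanged in the product. The second molecule is an alkene with two different ends. C5 is a methylene end, with two hydrogens beside its double bond to C3. C3 bears no hydrogen: it is bonded to the sulfur of the methylthio group and to the carbonyl carbon of the ester group.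

Two bonds form, each between one end of the row of three atoms and one end of the alkene. C9-C5 is the new carbon-carbon bond, and O8-C3 is the new carbon-oxygen bond. C9-N1 drops to a double bond, and C5-C3 drops to a single bond. N1-O8 is drawn as a single bond on both sides. The formal charges on N1 and O8 are gone from the product. What is new in it is a ring of five atoms, made up of C9, N1, O8, C3 and C5, and C3 is now a stereocentre, bearing O8, C5, the methylthio group and the ester group.

Geometries from B3LYP-D3(BJ)/def2-SVP; on them electronic energies in the gas phase, barriers from the complex of the two partners. Counted from the separated molecules this step's barrier at B3LYP-D3(BJ)/def2-SVP is 1.5 kcal/mol: the two first bind to a complex 8.2 kcal/mol below them, and it is from that complex that the climb to the saddle point starts; so the barriers here count from it. Keep basis-set superposition in mind: with a double-zeta basis, partners that sit close use each other's basis functions, so the complex and the saddle point both come out a few kcal/mol too low relative to the separated molecules. 9.7 kcal/mol at B3LYP-D3(BJ)/def2-SVP, 10.3 kcal/mol at B3LYP-D3(BJ)/def2-TZVP: this step's barrier moves by +0.6 kcal/mol between the two. In its class, 1,474 steps computed alike, the same change comes to +0.7 kcal/mol in the median and to between +0.1 kcal/mol and +1.2 kcal/mol in eight of ten: this step lies inside that span. For a next step of this class computed alike: add the class's median to the barrier at B3LYP-D3(BJ)/def2-SVP and allow for 0.6 kcal/mol: in eight of ten or more of these steps the sum lay that near the barrier at B3LYP-D3(BJ)/def2-TZVP. This step's own sum, 10.4 kcal/mol, misses its barrier at B3LYP-D3(BJ)/def2-TZVP by 0.1 kcal/mol: within the allowance; taken as it is, the barrier at B3LYP-D3(BJ)/def2-SVP misses that at B3LYP-D3(BJ)/def2-TZVP by 0.6 kcal/mol; this step is one of the 1,474 steps counted.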